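Look at the reactant `CN(C)[C:9]([O:8][C@H:2](C1CC1)[CH:7]=[CH2:3])=[CH2:6]` and read off what sits where. C9 carries a dimethylamino group, the ether oxygen O8 and the methylene end C6. O8 is bonded to C2, which bears a cyclopropyl ring and the vinyl group made of C7 and C3. What has to happen to reach `CN(C)[C:9](=[O:8])[CH2:6][CH2:3]/[CH:7]=[CH:2]\C1CC1`? C6-C3 forms and O8-C2 breaks. C9-O8 rises to a double bond, and C2-C7 rises to a double bond. C6-C9 drops to a single bond, and C7-C3 drops to a single bond. At the transition state the reacting atoms form a ring of six atoms, in the chair shape.

What would you say with the structures alone? The forecaster reasoned that a weak ether link is traded for a strong carbonyl group. It reasoned that the nitrogen lone pair would spread into a true carbonyl in the amide, and that the cyclopropyl group would stabilise the new internal alkene somewhat. The reaction was therefore expected to release energy clearly. For the climb, the forecaster argued that the dimethylamino group pushes electrons toward C6, and that this should bring the barrier under that of a plain allyl vinyl ether. It thought that C2 could carry developing positive character with the help of its cyclopropyl group.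

Now you need a convention: energies are given in electronic energy at ωB97M-V/def2-TZVP//B3LYP-D3(BJ)/def2-SVP in the gas phase, unless something else is named, and a barrier is counted from the reactant at its lowest located minimum. On that footing the saddle point stands at a barrier of 27.2 kcal/mol in electronic energy above the reactant at its lowest located minimum at ωB97M-V/def2-TZVP//B3LYP-D3(BJ)/def2-SVP in the gas phase. On the height of the climb, the blind forecast of 25.0 kcal/mol for the barrier in electronic energy above the reactant at its lowest located minimum at ωB97M-V/def2-TZVP//B3LYP-D3(BJ)/def2-SVP in the gas phase lies 2.2 kcal/mol under the calculated value. Across the whole step the calculation has a reaction energy of -31.7 kcal/mol in electronic energy between the separate, relaxed molecules of the two sides at ωB97M-V/def2-TZVP//B3LYP-D3(BJ)/def2-SVP in the gas phase. The blind forecast of -21.0 kcal/mol for the reaction energy in electronic energy between the separate, relaxed molecules of the two sides at ωB97M-V/def2-TZVP//B3LYP-D3(BJ)/def2-SVP in the gas phase lies 10.7 kcal/mol over the calculated value.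

Is that the only number you can quote for this saddle point? Walk through the kinds of energy. With the vibrations' ground level included, going from electronic energy to electronic energy with zero-point energy at B3LYP-D3(BJ)/def2-SVP in the gas phase moves the barrier, counted from the reactant at its lowest located minimum, by 0.9 kcal/mol, which counts as about the same. The enthalpy of activation is the difference in heat content between the transition state and the reactant, thermal energy included. Here going from electronic energy to enthalpy at B3LYP-D3(BJ)/def2-SVP in the gas phase lowers the barrier, counted from the reactant at its lowest located minimum, by 1.3 kcal/mol. Next you meet a barrier of 27.7 kcal/mol in free energy (harmonic, 1 atm) above the reactant at its lowest located minimum at ωB97M-V/def2-TZVP//B3LYP-D3(BJ)/def2-SVP in the gas phase. Treat the soft vibrations in the other way and you get a barrier of 27.1 kcal/mol in free energy (low modes after Grimme, 1 atm) above the reactant at its lowest located minimum at ωB97M-V/def2-TZVP//B3LYP-D3(BJ)/def2-SVP in the gas phase. What does the standard state do? You find a barrier of 27.7 kcal/mol in free energy (harmonic, 1 M) above the reactant at its lowest located minimum at ωB97M-V/def2-TZVP//B3LYP-D3(BJ)/def2-SVP in the gas phase.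

And from where do you count? Start from the other zero and the same saddle point shows a barrier of 24.0 kcal/mol in electronic energy above the minimum at the reactant end of the path at ωB97M-V/def2-TZVP//B3LYP-D3(BJ)/def2-SVP in the gas phase.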